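The forecaster could see the two drawn structures, the bonds that change, the level of theory and the medium; no energy, length or bond order was at hand. The reactant `CC/[N:6]=[CH:4]/[C:1]#N` is an imine whose carbon C4 carries a hydrogen and a cyano group, while its nitrogen N6 carries an ethyl group. In the product `[H]/[C-:4]=[N+:6](/[C:1]#N)CC` the cyano group stands on N6, which is drawn with a positive formal charge, and C4 keeps only its hydrogen and is drawn with a negative formal charge. The whole step reads `CC/[N:6]=[CH:4]/[C:1]#N>>[H]/[C-:4]=[N+:6](\CC)[C:1]#N`. The bond C4-C1 breaks and the bond N6-C1 forms, so the cyano carbon moves from one end of the carbon-nitrogen double bond to the other. The reacting atoms C1, C4 and N6 form a ring of three atoms on the way.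

The forecaster reasoned, mistakenly, that the product places its negative charge on a carbon with nothing beside it to steady that charge (the adjacent, positively charged N6 does steady it, as in an ylide). The product was therefore expected to lie high above the neutral reactant, and the transition state was expected to come late and to look like the product. The forecaster pictured the cyano group as a bridge at the saddle point, with C1 bound to both C4 and N6. It reasoned that separating charge with no solvent around should push the barrier up, and it guessed a high barrier accordingly. The breaking bond C4-C1 was expected to be stretched well beyond a normal single bond. The forming bond N6-C1 was expected to be the shorter of the two, though still a stretched single bond.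

The geometry of the saddle point comes before any energy. The optimised structure has N6-C1 at 1.43 Å at the transition state, beside N6-C1 at 1.37 Å at the product end of the path. On this distance, the blind forecast of 1.85 Å for N6-C1 at the transition state was 0.42 Å too long. The other side of the ring starts from C4-C1 at 1.45 Å at the reactant end of the path, and the saddle point shows C4-C1 at 1.66 Å at the transition state. The forecast of 1.95 Å for C4-C1 was 0.29 Å too long.

The next question is how far each bond has come, and a convention is needed for it: by bond order is meant the Wiberg bond order in the IAO basis, by charge the IAO charge, at B3LYP-D3(BJ)/def2-SVP. The calculation finds N6-C1 with a bond order of 0.87 at the transition state and C4-C1 with a bond order of 0.59. In terms of progress, N6-C1 has made 80% of its change in bond order, whereas C4-C1 has made 46% of its change in bond order. The bond between the two ends of the migration appears as C4-N6 with a bond order of 1.51. On average the two forming and breaking bonds stand at 63% of their change in bond order. As to where the saddle point stands on the path, the blind forecast that the transition state would be late holds: the transition state is late.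

The motion across the saddle point has a single imaginary frequency of 547i cm-1, and C4-C1 makes up 87% of the stretching of the two forming and breaking bonds in the imaginary mode. The path runs in one stage.

What remains is the height of the climb. The convention for the energies is this: unless something else is named, an energy here is an electronic energy at ωB97M-V/def2-TZVP on geometries from B3LYP-D3(BJ)/def2-SVP in the gas phase, and a barrier is counted from the minimum at the reactant end of the path. The two ends of the path are separated by a reaction energy in electronic energy between the minima at the two ends of the path at ωB97M-V/def2-TZVP//B3LYP-D3(BJ)/def2-SVP in the gas phase that comes to 49.2 kcal/mol. Three functionals were applied to the same geometries: with the saddle point and the minima on both sides kept as optimised at B3LYP-D3(BJ)/def2-SVP, the barrier in electronic energy above the minimum at the reactant end of the path in the gas phase comes to 85.9 kcal/mol at B3LYP-D3(BJ)/def2-SVP, 86.9 kcal/mol at M06-2X/def2-TZVP and 88.4 kcal/mol at ωB97M-V/def2-TZVP. Against the last of these values, the blind forecast of 54.0 kcal/mol for the barrier in electronic energy above the minimum at the reactant end of the path at ωB97M-V/def2-TZVP//B3LYP-D3(BJ)/def2-SVP in the gas phase was 34.4 kcal/mol too low.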